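Which bonds have to be made and broken in `CC[C:6]1=[C:7](C(=O)OC)[C:1](=[O:2])[C:4](=[O:8])[N:9]1C>>CC/[C:6]([C:7](C(=O)OC)=[C:1]=[O:2])=[N:9]\C.[C-:4]#[O+:8]`, and what becomes of N9-C4 and C4-C1?

The step drawn here, read from left to right, is a loss of carbon monoxide from a pyrrole-2,3-dione to an imidoylketene.

Two bonds have to break, N9-C4 and C4-C1, and no bond forms between atoms that were apart in the reactant. Both broken bonds belong to C4, the amide carbonyl carbon, which bears O8. The reactant has a five-membered ring of N9, C4, C1, C7 and C6. N9 carries a methyl group, C1 is a ketone carbon bearing O2, C7 carries the methyl ester group and C6 carries an ethyl group. C6 and C7 share the ring double bond. Breaking both bonds at C4 opens the ring and frees C4 and O8 as carbon monoxide. In that small molecule C4-O8 is drawn as a triple bond, with a formal negative charge on C4 and a formal positive charge on O8. In the open-chain product, N9-C6 rises to a double bond, giving an imine. C7-C6 drops to a single bond, and C1-C7 rises to a double bond, which makes C7, C1 and O2 the ketene unit.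

One level serves throughout, B3LYP-D3(BJ)/def2-SVP, and the energies are electronic; nothing was optimised in a solvent model: the gas-phase geometries are kept, and the energy in such a model is computed on them as they are; barriers are heights above the reactant at its lowest located minimum.

In a conductor-like polarizable continuum model of acetonitrile this step's barrier is 55.2 kcal/mol; in the SMD (solvation model based on density) continuum model of acetonitrile it is 56.5 kcal/mol, a shift of +1.3 kcal/mol with the change of model.

Looking at all 245 counted steps of this class, the median of the shifts is +1.6 kcal/mol, and +1.3 kcal/mol to +1.9 kcal/mol is the span of eight in ten; this step is one of the counted; it lies at the lower edge of that span.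

When a further step of the class is taken up, the estimate of the barrier in the SMD model of acetonitrile is the value in the conductor-like model of acetonitrile plus 1.6 kcal/mol; the margin on that is 0.3 kcal/mol (so far does the span reach from its median); no error of a continuum model is in that margin, only the spread of the shift.

For the step at hand, 55.2 kcal/mol plus 1.6 kcal/mol gives 56.8 kcal/mol, beside 56.5 kcal/mol computed in the SMD model of acetonitrile, so that 0.3 kcal/mol lies between the two, inside the margin; had nothing been added, 1.3 kcal/mol would lie between the two.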